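Notes to self, starting from the drawing. In the nitrone `[CH2:1]=[N+:5]([O-:2])C1CC1` the carbon end C1 is a plain methylene, N5 carries a cyclopropyl group and O2 bears the formal negative charge. In the alkyne `[CH:9]#[C:3]CC(=O)N(C)C` C9 is the terminal carbon, and C3 carries a methylene that leads on to the dimethylamide group. The reaction as drawn: `C1CC1[N+:5](=[CH2:1])[O-:2].CN(C)C(=O)C[C:3]#[CH:9]>>CN(C)C(=O)C[C:3]1=[CH:9][CH2:1][N:5](C2CC2)[O:2]1`.

The step drawn here, read from left to right, is a 1,3-dipolar cycloaddition of a nitrone to an alkyne.

Two bonds form, C1-C9 and O2-C3. C1-N5 drops to a single bond, and C3-C9 drops from a triple to a double bond. The product `CN(C)C(=O)CC1=CCN(C2CC2)O1` has a five-membered ring.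

How high should the climb be? The forecaster reasoned that the open C1 end should keep the dipole reactive. It judged the amide to be out of conjugation with the triple bond, neither activating nor strongly deactivating it. It argued that an alkyne should be a somewhat poorer partner than an alkene because the linear geometry must bend. For the overall step, the forecaster reasoned that turning two pi bonds into two new bonds should be strongly exothermic.

Now the height. Energies are given in electronic energy at ωB97M-V/def2-TZVP//B3LYP-D3(BJ)/def2-SVP in the gas phase and a barrier is counted from the separated molecules, unless something else is named. The calculation puts the step at an 11.5 kcal/mol barrier at ωB97M-V/def2-TZVP//B3LYP-D3(BJ)/def2-SVP in the gas phase, in electronic energy, above the separated molecules. The blind forecast of 13.0 kcal/mol for the barrier in electronic energy above the separated molecules at ωB97M-V/def2-TZVP//B3LYP-D3(BJ)/def2-SVP in the gas phase came out 1.5 kcal/mol too high, which counts as a hit.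

Next, the kind of energy. Zero-point energy brings a 12.8 kcal/mol barrier at ωB97M-V/def2-TZVP//B3LYP-D3(BJ)/def2-SVP in the gas phase, in electronic energy with zero-point energy, above the separated molecules. Thermal terms bring a 12.3 kcal/mol barrier at ωB97M-V/def2-TZVP//B3LYP-D3(BJ)/def2-SVP in the gas phase, in enthalpy, above the separated molecules. Free energy then gives a 24.8 kcal/mol barrier at ωB97M-V/def2-TZVP//B3LYP-D3(BJ)/def2-SVP in the gas phase, in free energy (harmonic, 1 atm), above the separated molecules. The Grimme treatment of low modes gives a 26.2 kcal/mol barrier at ωB97M-V/def2-TZVP//B3LYP-D3(BJ)/def2-SVP in the gas phase, in free energy (low modes after Grimme, 1 atm), above the separated molecules.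

The standard state of a free energy for a dissolved species is a reference concentration of unit molarity, where the other convention fixes a pressure. On that footing the harmonic route gives a 22.9 kcal/mol barrier at ωB97M-V/def2-TZVP//B3LYP-D3(BJ)/def2-SVP in the gas phase, in free energy (harmonic, 1 M), above the separated molecules. The Grimme route gives a 24.3 kcal/mol barrier at ωB97M-V/def2-TZVP//B3LYP-D3(BJ)/def2-SVP in the gas phase, in free energy (low modes after Grimme, 1 M), above the separated molecules.

Now the functional, on unchanged geometries. One set of structures, the saddle point and the minima on both sides as optimised at B3LYP-D3(BJ)/def2-SVP, gives a barrier in electronic energy above the separated molecules in the gas phase of 5.2 kcal/mol at B3LYP-D3(BJ)/def2-SVP, 13.5 kcal/mol at M06-2X/def2-TZVP, 4.4 kcal/mol at PBE0-D3(BJ)/def2-SVP, 8.0 kcal/mol at ωB97X-D/def2-SVP and 11.5 kcal/mol at ωB97M-V/def2-TZVP. Against the geometry's own level, the three comparisons run as follows. With B3LYP-D3(BJ)/def2-SVP as the reference, PBE0-D3(BJ)/def2-SVP//B3LYP-D3(BJ)/def2-SVP moves the barrier, counted from the separated molecules, by no more than 0.8 kcal/mol, in electronic energy in the gas phase: the two values count as about the same. Next, with B3LYP-D3(BJ)/def2-SVP as the reference, ωB97X-D/def2-SVP//B3LYP-D3(BJ)/def2-SVP gives a barrier, counted from the separated molecules, that is 2.8 kcal/mol higher, in electronic energy in the gas phase. And with B3LYP-D3(BJ)/def2-SVP as the reference, M06-2X/def2-TZVP//B3LYP-D3(BJ)/def2-SVP gives a barrier, counted from the separated molecules, that is 8.3 kcal/mol higher, in electronic energy in the gas phase.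

Solvent goes last. Going from the gas phase to a conductor-like polarizable continuum model of toluene at B3LYP-D3(BJ)/def2-SVP, in electronic energy, raises the barrier, counted from the separated molecules, by 2.2 kcal/mol. The second toluene model is this: going from the gas phase to the SMD (solvation model based on density) continuum model of toluene at B3LYP-D3(BJ)/def2-SVP, in electronic energy, raises the barrier, counted from the separated molecules, by 2.4 kcal/mol. For acetonitrile, going from the gas phase to a conductor-like polarizable continuum model of acetonitrile at B3LYP-D3(BJ)/def2-SVP, in electronic energy, raises the barrier, counted from the separated molecules, by 4.0 kcal/mol. Its second model works the same way: going from the gas phase to the SMD (solvation model based on density) continuum model of acetonitrile at B3LYP-D3(BJ)/def2-SVP, in electronic energy, raises the barrier, counted from the separated molecules, by 3.4 kcal/mol.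

Where does the step lead? The path ends with a -43.3 kcal/mol reaction energy at ωB97M-V/def2-TZVP//B3LYP-D3(BJ)/def2-SVP in the gas phase, in electronic energy, between the minima at the two ends of the path. The geometry's own level has a -41.0 kcal/mol reaction energy at B3LYP-D3(BJ)/def2-SVP in the gas phase, in electronic energy, between the minima at the two ends of the path. The two sides stand at a -52.9 kcal/mol reaction energy at ωB97M-V/def2-TZVP//B3LYP-D3(BJ)/def2-SVP in the gas phase, in electronic energy, between the separate, relaxed molecules of the two sides. The blind forecast of -36.0 kcal/mol for the reaction energy in electronic energy between the separate, relaxed molecules of the two sides at ωB97M-V/def2-TZVP//B3LYP-D3(BJ)/def2-SVP in the gas phase came out 16.9 kcal/mol too high.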